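`O=[C:6]1[CH:9]=[C:8](C(F)(F)F)[C@H:3]1c1ccncc1`

The bonds to be made and broken are read from the labelled atoms C3, C6, C8 and C9 of the reaction `O=[C:6]1[CH:9]=[C:8](C(F)(F)F)[C@H:3]1c1ccncc1>>O=[C:6]=[CH:9]/[C:8](C(F)(F)F)=[CH:3]\c1ccncc1`. As drawn, from left to right, this step is an electrocyclic ring opening of a cyclobutenone to a vinylketene.

The reactant is a cyclobutenone, and its carbocycle has four members. Its ring runs from C6 through C9, C8 and C3 and back to C6. C6 is the carbonyl carbon and carries the oxygen outside the ring. C9 and C8 share the ring double bond, while C3 is the saturated ring carbon and a stereocentre as drawn. One ring bond is lost: C6-C3 breaks. No bond forms between atoms that were unconnected in the reactant; the other changes all lie along the remaining chain of carbons. C6-C9 rises to a double bond, so C6 ends up doubly bonded to both its oxygen and C9, and this is the ketene unit of the product. C8-C3 rises to a double bond. C9-C8 drops to a single bond. The product is therefore an open chain in the order C6, C9, C8, C3, with a ketene unit at one end and an alkene at the other. No atom enters or leaves, so reactant and product are isomers.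

The groups at the reacting atoms are the same on both sides of the reaction. C3 bears one hydrogen and a pyridine ring, joined through the ring carbon opposite the pyridine nitrogen. This ring therefore sits directly on one end of the breaking bond, and the carbonyl carbon C6 stands at the other end. C8, the ring neighbour of C3, bears a trifluoromethyl group. C9 bears one hydrogen and C6 bears no group beyond its oxygen. In the product, the pyridine ring and the trifluoromethyl group stand on the two ends of the new C8-C3 double bond, and C3 is no longer a stereocentre. The question now is how far C6-C3 has come at the saddle point on the path between these two structures.

At B3LYP-D3(BJ)/def2-SVP in the gas phase: electronic energies, counted from the minimum at the reactant end of the path; a bond's progress is the share made of its change in Wiberg bond order between the path's two ends. This step's barrier is 24.2 kcal/mol and its reaction energy -8.2 kcal/mol. The saddle point in numbers: C6-C3 2.14 Å (bond order 0.39). The 632 steps of its class, computed alike, have a median of 59% for how far the breaking bond has come at the saddle point, and eight of ten lie between 56% and 63%; here it is 59%: this step lies inside that span. Up to a reaction energy of -1.5 kcal/mol, their median, these steps make up the half with the lower reaction energies, with saddle points at a median of 58%; the other half at 60%: in this class the bonds have come less far at the saddle points of the steps with the lower reaction energies; this step is of the half with the lower reaction energies. Beside two other classes computed alike, from the most downhill on, each with its median reaction energy and the median of how far the bonds have come at its saddle points: a retro-Diels-Alder loss of dinitrogen from the bicyclic adduct of an azine and an alkene, 196 steps: -35.2 kcal/mol, 39%; a Claisen-type [3,3]-sigmatropic rearrangement of an allyl vinyl or allyl aryl ether, sulfide or amine, 2,117 steps: -16.3 kcal/mol, 44%; this step's class, 632 steps: -1.5 kcal/mol, 59%. Eight of ten or more of the steps of this step's class keep within 4 points of its median; allow for as much on a next step of the class; less far the lower that next step's reaction energy.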